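`[CH:2]#[N+:7][NH-:1].C[C:5](C)=[CH:3]C1CCCC1`

What does exchanging the cyclopentyl group on C3 for a dimethoxymethyl group do to the barrier of this cycloaddition and to its transition state?

The cyclopentyl member is drawn as `[CH:2]#[N+:7][NH-:1].C[C:5](C)=[CH:3]C1CCCC1>>C[C:5]1(C)[NH:1][N:7]=[CH:2][C@@H:3]1C1CCCC1`, and the dimethoxymethyl member as `[CH:2]#[N+:7][NH-:1].COC(OC)[CH:3]=[C:5](C)C>>COC(OC)[C@H:3]1[CH:2]=[N:7][NH:1][C:5]1(C)C`. In both, C5 carries two methyl groups, and C3 carries one hydrogen and the varied group. C2 and N1 are the ends of `[CH:2]#[N+:7][NH-:1]`, joined through N7. Two bonds form, C2-C3 and N1-C5. The varied group sits on C3, an atom that gains a bond.

The forecaster judged that the two groups would demand about the same room at C3. The forecaster reasoned that the two oxygens of the acetal carbon would draw density from C3 and lower the empty orbital of the alkene. The forecaster thought the filled orbital of the dipole would feed that empty orbital, so an electron-poorer alkene should have the smaller barrier. The oxygen lone pairs might also offer weak electrostatic help to the dipole fragment. The acetal was thought to stabilise the free alkene, which would offset part of the gain. The forecaster expected the dimethoxymethyl member to have the lower barrier, and it guessed a size for the gap.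

What follows is electronic energy at ωB97M-V/def2-TZVP on geometries from B3LYP-D3(BJ)/def2-SVP in the gas phase, with each barrier counted from the separated molecules, wherever nothing else is named. The blind forecast that the dimethoxymethyl member would have the lower barrier holds: the barrier in electronic energy above the separated molecules at ωB97M-V/def2-TZVP//B3LYP-D3(BJ)/def2-SVP in the gas phase for the cyclopentyl member, 10.3 kcal/mol, is higher than that for the dimethoxymethyl member, 7.7 kcal/mol. On the size of the gap, the blind forecast of 1.5 kcal/mol for the gap by which the dimethoxymethyl member would lie below the other, both barriers taken in electronic energy above the separated molecules at ωB97M-V/def2-TZVP//B3LYP-D3(BJ)/def2-SVP in the gas phase, came out 1.1 kcal/mol too small, which counts as a hit. As computed, the barrier in electronic energy above the separated molecules at ωB97M-V/def2-TZVP//B3LYP-D3(BJ)/def2-SVP in the gas phase of the cyclopentyl member lies 2.6 kcal/mol above that of the dimethoxymethyl member.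

Now the transition states. By bond order is meant the Wiberg bond order in the IAO basis, by charge the IAO charge, at B3LYP-D3(BJ)/def2-SVP. The group stands on C3. The bond to ask about next is C2-C3. In the calculation, C2-C3 at the transition state of the dimethoxymethyl member, 2.27 Å, is shorter than that bond at the transition state of the cyclopentyl member, 2.31 Å. For the other new bond, N1-C5 at the transition state of the dimethoxymethyl member, 2.48 Å, is longer than that bond at the transition state of the cyclopentyl member, 2.44 Å. As for the position on the path, the transition state is early in both members. On C3 itself, the charge on C3 at the transition state of the cyclopentyl member, -0.16 e, is more positive than that at the transition state of the dimethoxymethyl member, -0.20 e. At the other reacting atoms, the two members are about the same in the charge on C2, the charge on N1 and the charge on C5, all at the transition state.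

Where the step ends, the reaction energy in electronic energy between the separate, relaxed molecules of the two sides at ωB97M-V/def2-TZVP//B3LYP-D3(BJ)/def2-SVP in the gas phase for the dimethoxymethyl member, -68.7 kcal/mol, and that for the cyclopentyl member, -68.6 kcal/mol, are about the same. For comparison, the barrier in electronic energy above the separated molecules at B3LYP-D3(BJ)/def2-SVP in the gas phase for the cyclopentyl member, 6.7 kcal/mol, is higher than that for the dimethoxymethyl member, 4.2 kcal/mol.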